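What could the forecaster see, and what not? It saw the reactant `C/[CH:2]=[CH:4]/[CH2:5][O:8]/[CH:3]=[CH:6]\CO`, the product `C[C@@H:2]([CH:4]=[CH2:5])[C@@H:6](CO)[CH:3]=[O:8]`, the bonds that change and the boat form of the ring of six reacting atoms. It saw no energy, no length and no bond order. From the drawing anyone can read this: C6-C2 forms, O8-C5 breaks, C3-O8 rises to a double bond, C5-C4 rises to a double bond, C6-C3 drops to a single bond, and C4-C2 drops to a single bond. A methyl group stands on C2 and a hydroxymethyl group on C6.

How did the forecaster get from there to its guesses? The forecaster mistakenly reasoned that the boat form would bring the two substituents on the bonding carbons close to each other, though in the boat of this E,Z isomer each lines up with a hydrogen instead, and it concluded that this supposed crowding should push the barrier up. It reasoned that alkyl groups on these termini should stabilise whatever character develops there, and that this would take some of the penalty back. For the geometry the forecaster expected the cleavage of the carbon-oxygen bond to be more advanced than the making of the carbon-carbon bond. The new bond should therefore still be long, and the forecaster thought that the two substituents would lengthen it further. The forecaster assumed that the step would release only some energy, so the transition state should lie midway along the path.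

What has to be known before anything else? Whether the stationary point is a true saddle point. The optimised structure has a single imaginary frequency of 324i cm-1.

How long is the new bond there? The saddle point shows C6-C2 measuring 2.57 Å at the transition state, against C6-C2 measuring 1.56 Å at the product end of the path. On this distance, the blind forecast of 2.30 Å for C6-C2 at the transition state was 0.27 Å too short.

And how far has the ether bond stretched? The same geometry has O8-C5 measuring 2.10 Å, set against O8-C5 measuring 1.42 Å at the reactant end of the path. The blind forecast of 1.95 Å for O8-C5 at the transition state was 0.15 Å too short, which counts as a hit.

How high is the climb? A convention comes before the number: what follows is electronic energy at ωB97X-D/def2-TZVP on geometries from B3LYP-D3(BJ)/def2-SVP in the gas phase wherever nothing else is named, with each barrier counted from the minimum at the reactant end of the path. With that settled, the calculation finds a 33.7 kcal/mol barrier in electronic energy above the minimum at the reactant end of the path at ωB97X-D/def2-TZVP//B3LYP-D3(BJ)/def2-SVP in the gas phase. As to this height, the blind forecast of 33.0 kcal/mol for the barrier in electronic energy above the minimum at the reactant end of the path at ωB97X-D/def2-TZVP//B3LYP-D3(BJ)/def2-SVP in the gas phase was 0.7 kcal/mol too low, which counts as a hit. Beyond the saddle point lies a -17.5 kcal/mol reaction energy in electronic energy between the minima at the two ends of the path at ωB97X-D/def2-TZVP//B3LYP-D3(BJ)/def2-SVP in the gas phase.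

Where along the path does the saddle point stand? Lengths alone leave that open, and a further definition is needed: by bond order is meant the Wiberg bond order in the IAO basis, by charge the IAO charge, at B3LYP-D3(BJ)/def2-SVP. In these terms, C6-C2 has covered 23% of the way to its product bond order at the transition state, while O8-C5 has covered 66% of the way to its product bond order. On average the two forming and breaking bonds stand at 45% of their change in bond order. Concerning the place of the saddle point, the blind forecast that the transition state would be central holds: this is a central transition state.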